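What sits at the reacting atoms? The reaction as drawn is `C1CC1[N+:8](=[CH2:6])[O-:2].CN(C)C(=O)[C:7]#[N:1]>>CN(C)C(=O)[C:7]1=[N:1][CH2:6][N:8](C2CC2)[O:2]1`. The step drawn here, read from left to right, is a 1,3-dipolar cycloaddition of a nitrone to a nitrile.

Which groups does the nitrone carry? N8 bears a formal positive charge and carries a cyclopropyl group. One neighbour of N8 is C6, a methylene end tied to it by a double bond. The other is O2, tied to it by a single bond and bearing a formal negative charge. The reacting chain of this molecule is therefore C6, N8 and O2, with the cyclopropyl group on its middle atom.

And the nitrile? C7 and N1 are joined by a triple bond. N1 is a bare end with no substituent. C7 carries the dimethylamide group: the carbonyl carbon of that group is bonded directly to C7, and the amide nitrogen with its two methyl groups stands beyond that carbon.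

Which bonds change? Two bonds form, one at each end of the chain. C6-N1 joins the methylene carbon of the nitrone to the nitrile nitrogen. O2-C7 joins the nitrone oxygen to the nitrile carbon. C6-N8 drops to a single bond, and N1-C7 drops to a double bond.

What is new in the product? A five-membered ring runs O2, C7, N1, C6, N8 and back to O2. C7 now bears O2, a double bond to N1 and the dimethylamide group. C6 is a ring methylene between two nitrogens. N8 bears the cyclopropyl group, C6 and O2, and the formal charges on N8 and O2 are gone.

Geometries from B3LYP-D3(BJ)/def2-SVP; on them electronic energies in the gas phase, barriers from the separated molecules. The barrier of this step: 6.3 kcal/mol at B3LYP-D3(BJ)/def2-SVP; 10.3 kcal/mol at ωB97M-V/def2-TZVP; the move, +4.0 kcal/mol. Among the 49 steps of its class computed alike the median move is +3.2 kcal/mol; between +1.3 kcal/mol and +4.0 kcal/mol lie eight of ten: this step lies at the upper edge of that span. The barrier at B3LYP-D3(BJ)/def2-SVP with the class's median added came within 1.9 kcal/mol of the barrier at ωB97M-V/def2-TZVP in eight of ten or more of these steps: allow for as much on a next step of the class. This step's own sum, 9.5 kcal/mol, misses its barrier at ωB97M-V/def2-TZVP by 0.8 kcal/mol: within the allowance; with nothing added the two barriers lie 4.0 kcal/mol apart; this step is itself among the 49 steps counted.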